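How far apart do two kinds of calculation put the barrier of this step, and what do I allow for on the next step of its class?

Start with the drawing: `CC(=O)[N-:5][N+:9](C)=[CH2:8].C[CH:4]=[CH2:2]>>CC(=O)[N:5]1[N:9](C)[CH2:8][C@@H:4](C)[CH2:2]1`. The step drawn here, read from left to right, is a 1,3-dipolar cycloaddition of an azomethine imine to an alkene.

Look at what sits on the reacting atoms. In the azomethine imine, three atoms in a row take part: N5, N9 and C8. N5 bears the negative formal charge and an acetyl group, whose carbonyl carbon is bonded directly to it. N9 bears the positive formal charge and a methyl group, and it stands between N5 and C8. C8 is a methylene end, doubly bonded to N9, with two hydrogens and no other substituent.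

The partner is propene, and its double bond joins C4 and C2. C4 bears the methyl group and one hydrogen. C2 is the methylene end, with two hydrogens. The two ends of the alkene differ, and the drawing pairs them in one particular way: C8 meets the methyl-bearing carbon C4, and N5 meets the unsubstituted end C2.

Two bonds form in this step: C8-C4 forms, and N5-C2 forms. C8-N9 drops to a single bond, and C4-C2 drops to a single bond.

The product is neutral, with both formal charges gone, and it holds a new five-membered ring with the two nitrogens adjacent. N5 keeps its acetyl group, N9 keeps its methyl group, and C4, with its methyl group, is now a stereocentre. The transition state of this step has the exo shape.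

The geometries come from B3LYP-D3(BJ)/def2-SVP; the barriers, electronic energies in the gas phase, count from the separated molecules. At M06-2X/def2-TZVP this step's barrier is 13.3 kcal/mol, at ωB97M-V/def2-TZVP 13.3 kcal/mol: a move by 0.0 kcal/mol. For that change the class's median is -0.2 kcal/mol over 95 steps computed alike; eight of ten lie between -0.7 kcal/mol and +0.1 kcal/mol; this step lies inside that span. A small median move, -0.2 kcal/mol: what counts on a next step of this class computed alike is the allowance, 0.5 kcal/mol around the barrier at M06-2X/def2-TZVP with the median added: it held in eight of ten or more of these steps. For this step too the sum came within the allowance: 13.1 kcal/mol, 0.2 kcal/mol from its barrier at ωB97M-V/def2-TZVP; with nothing added the two barriers lie 0.0 kcal/mol apart; this step is one of the 95 steps counted.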